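How high is the barrier when dichloroketene adds to cyclobutanecarbaldehyde, and how much does that figure depend on the kind of calculation?

Let us go slowly and read the groups on the reacting atoms from the drawing: `O=[C:5]=[C:2](Cl)Cl.C1CC([CH:9]=[O:6])C1>>O=[C:5]1[C:2](Cl)(Cl)[C@H:9](C2CCC2)[O:6]1`. The step drawn here, read from left to right, is a [2+2] cycloaddition of a ketene with a carbonyl compound to a beta-lactone.

In the ketene, `O=[C:5]=[C:2](Cl)Cl`, C5 is the central carbon: it carries the terminal oxygen by a double bond and is joined to C2 by a second double bond. C2 bears two chlorine atoms and no hydrogen. In the aldehyde, `C1CC([CH:9]=[O:6])C1`, C9 bears one hydrogen, is double-bonded to O6, and has a carbon of a cyclobutane ring as its third neighbour. O6 has no other neighbour.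

Now for the bonds. Two bonds form between the molecules. C2-C9 forms, joining the dichlorinated carbon of the ketene to the aldehyde carbon. C5-O6 forms, joining the central ketene carbon to the aldehyde oxygen. Within the ketene, C2-C5 drops to a single bond; within the aldehyde, C9-O6 drops to a single bond. The terminal oxygen on C5, the two chlorines, the hydrogen on C9 and the bonds of the cyclobutane ring all stay as drawn.

The product, `O=[C:5]1[O:6][C@@H:9](C2CCC2)[C:2]1(Cl)Cl`, holds a new four-membered ring of C5, C2, C9 and O6. In that ring, O6 links C5 and C9, and C9 is a new stereocentre, drawn with one defined configuration and bearing the hydrogen and the cyclobutyl group.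

The geometries come from B3LYP-D3(BJ)/def2-SVP; the barriers, electronic energies in the gas phase, count from the separated molecules. The barrier of this step: 10.7 kcal/mol at B3LYP-D3(BJ)/def2-SVP; 16.2 kcal/mol at ωB97M-V/def2-TZVP; the move, +5.5 kcal/mol. That move has a median of +4.8 kcal/mol in its class (357 steps computed alike) and runs from +3.5 kcal/mol to +6.6 kcal/mol in eight of ten: this step lies inside that span. The barrier at B3LYP-D3(BJ)/def2-SVP with the class's median added came within 1.8 kcal/mol of the barrier at ωB97M-V/def2-TZVP in eight of ten or more of these steps: allow for as much on a next step of the class. Held against this step: the sum, 15.5 kcal/mol, lies 0.7 kcal/mol from the barrier at ωB97M-V/def2-TZVP, 16.2 kcal/mol: inside the allowance.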